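One change only: the furyl ring on the alkyne is joined through a different ring carbon, 3-furyl in one member and 2-furyl in the other. Drawn with labels, the 3-furyl reaction is `COC(=O)C[N:6]=[N+:3]=[N-:9].c1cc([C:7]#[CH:2])co1>>COC(=O)C[n:6]1[n:3][n:9][c:7](-c2ccoc2)[cH:2]1`, and the 2-furyl reaction is `COC(=O)C[N:6]=[N+:3]=[N-:9].c1coc([C:7]#[CH:2])c1>>COC(=O)C[n:6]1[n:3][n:9][c:7](-c2ccco2)[cH:2]1`. The azide and its methyl ester chain on N6 are the same in both members.

Reading the drawing: N6 bonds to C2, the alkyne carbon that carries hydrogen, and N9 bonds to C7, so a five-membered ring of three nitrogens and two carbons closes. Two bonds form, N6-C2 and N9-C7. The furyl group sits on C7, so the change stands directly on an atom that gains a bond. In the 2-furyl member, the ring carbon attached to C7 is itself bonded to the ring oxygen. In the 3-furyl member, a ring carbon bearing hydrogen stands between the attachment carbon and that oxygen.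

Open questions for later me: what does this shift of the ring do to the barrier? Do the two new bonds form any differently at the transition state? Where does each step end?

Barrier to begin with. Energies are given in electronic energy at ωB97M-V/def2-TZVP//B3LYP-D3(BJ)/def2-SVP in the gas phase and a barrier is counted from the separated molecules, unless something else is named. With the ring attachment moved, from the 2-furyl member to the 3-furyl member the barrier in electronic energy above the separated molecules at ωB97M-V/def2-TZVP//B3LYP-D3(BJ)/def2-SVP in the gas phase goes up by 1.2 kcal/mol, from 18.3 kcal/mol to 19.5 kcal/mol.

Now the transition states, one member at a time. For the notes, by bond order is meant the Wiberg bond order in the IAO basis, by charge the IAO charge, at B3LYP-D3(BJ)/def2-SVP. The group stands on C7. The bond to ask about is N9-C7, set against N6-C2 at the hydrogen-bearing end. Start with the alkyne whose ring oxygen is one atom removed from the attachment carbon. At the transition state of the 3-furyl member, N6-C2 and N9-C7 are about equally far along. Then the alkyne whose attachment carbon touches the ring oxygen: N6-C2 and N9-C7 are about equally far along at the transition state of the 2-furyl member.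

Where on the path does each saddle point sit? In the calculation, the transition state is early in both members. Setting the reacting atoms of the pair side by side, the two members are about the same in the share of its change in bond order that N6-C2 has made, the share of its change in bond order that N9-C7 has made, the charge on N6, the charge on N9, the charge on C2 and the charge on C7, all at the transition state.

What about the far end of the path, once the ring has closed? The reaction energy in electronic energy between the separate, relaxed molecules of the two sides at ωB97M-V/def2-TZVP//B3LYP-D3(BJ)/def2-SVP in the gas phase for the 2-furyl member, -76.2 kcal/mol, is lower than that for the 3-furyl member, -74.5 kcal/mol.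

One last look, at the level used for the geometries. There the 3-furyl alkyne has a 13.8 kcal/mol barrier in electronic energy above the separated molecules at B3LYP-D3(BJ)/def2-SVP in the gas phase for the 3-furyl member. The 2-furyl alkyne comes to a 12.8 kcal/mol barrier in electronic energy above the separated molecules at B3LYP-D3(BJ)/def2-SVP in the gas phase for the 2-furyl member.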